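`C[C:8](C)(Br)[C:4](=O)[N:7]=[N+:5]=[N-:2]`

Two methyl groups and a bromine atom sit on C8, and C8 is bonded to the carbonyl carbon C4, which also bears the azide chain of N7, N5 and N2: `C[C:8](C)(Br)[C:4](=O)[N:7]=[N+:5]=[N-:2]>>C[C:8](C)(Br)[N:7]=[C:4]=O.[N:5]#[N:2]`. As drawn, from left to right, this step is a Curtius rearrangement. The reactant is an acyl azide, in which N7 is singly bonded to C4 and doubly bonded to N5; N5 carries a formal positive charge and the terminal N2 a formal negative charge. The product side holds two separate molecules. One is an isocyanate, in which C8 bears N7 and the chain runs on through C4 to the oxygen. The other is dinitrogen, made of N5 and N2 alone, drawn with a triple bond between them and with no formal charges. On the product side, C8-N7 is a new bond; C8-C4 breaks and N7-N5 breaks. C4-N7 rises to a double bond. The comparison is of electronic energies in the gas phase; the geometries come from B3LYP-D3(BJ)/def2-SVP and stay the same at both levels; each reaction energy is taken between the separate, relaxed molecules of the two sides. From B3LYP/def2-SVP to B3LYP-D3(BJ)/def2-SVP this step's reaction energy goes from -49.7 kcal/mol to -46.3 kcal/mol: a shift of +3.4 kcal/mol. Among the 224 steps counted for this class, the shift has a median of +3.2 kcal/mol, eight of ten from +2.4 kcal/mol to +3.8 kcal/mol; among those counted, this step lies inside that span. With a further step of this class in hand, the class's rule gives that step's reaction energy at B3LYP-D3(BJ)/def2-SVP as the one at B3LYP/def2-SVP plus 3.2 kcal/mol; 0.8 kcal/mol is the margin, that span's farthest reach from its median; such a margin covers the move from one level to the other and says nothing of the error left at the second. Applied to this step, the rule turns -49.7 kcal/mol into -46.5 kcal/mol (plus 3.2 kcal/mol), against -46.3 kcal/mol at B3LYP-D3(BJ)/def2-SVP, a gap of 0.2 kcal/mol, inside the margin. With the geometries unchanged, a better level, ωB97M-V/def2-TZVP, gives this step a reaction energy of -55.5 kcal/mol.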